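How high is the barrier for this ring to lose carbon dioxide, and which number should I quote?

Take the drawing first: `CC(=O)[C:7]1=[CH:6][CH2:1][C:8](=O)[O:9][CH2:4]1>>CC(=O)[C:7]([CH:6]=[CH2:1])=[CH2:4].O=[C:8]=[O:9]`. An acetyl group sits on C7, and C7 is doubly bonded to C6. C4 is a ring methylene joined to C7 and to the ring oxygen O9. C1 is the other ring methylene, lying between C6 and the carbonyl carbon C8, and C8 also bears O9. The reactant is a six-membered ring.

The step drawn here, read from left to right, is a retro-hetero-Diels-Alder loss of carbon dioxide from a 3,6-dihydro-2-pyranone to a diene.

Reading the two sides against each other, C1-C8 and C4-O9 break, C1-C6 and C7-C4 each rise to a double bond, C6-C7 drops to a single bond, and O9-C8 rises to a double bond.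

What might one say from the structures alone? The forecaster reasoned that breaking two sigma bonds in a neutral molecule would dominate the cost of the climb. The forecaster expected the departing carbon dioxide to help through its stability. It thought that the acetyl group should stabilize the diene-like transition state. The forecaster reasoned that the carbon-oxygen double bonds gained should nearly offset the sigma bonds lost, but it miscounted: O9-C8 is the only carbon-oxygen double bond gained, and the other new double bonds are carbon-carbon. It expected the fragmentation to end uphill in electronic energy.

Now let us walk patiently through what one saddle point can be called. One convention comes first: unless something else is named, an energy here is an electronic energy at ωB97M-V/def2-TZVP on geometries from B3LYP-D3(BJ)/def2-SVP in the gas phase, and a barrier is counted from the reactant at its lowest located minimum.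

Start from the bare electronic energy, where the calculation arrives at a 45.7 kcal/mol barrier in electronic energy above the reactant at its lowest located minimum at ωB97M-V/def2-TZVP//B3LYP-D3(BJ)/def2-SVP in the gas phase.

The blind forecast of 46.0 kcal/mol for the barrier in electronic energy above the reactant at its lowest located minimum at ωB97M-V/def2-TZVP//B3LYP-D3(BJ)/def2-SVP in the gas phase came out 0.3 kcal/mol too high, which counts as a hit.

Next comes zero-point energy, with a 43.2 kcal/mol barrier in electronic energy with zero-point energy above the reactant at its lowest located minimum at ωB97M-V/def2-TZVP//B3LYP-D3(BJ)/def2-SVP in the gas phase. Enthalpy brings a 43.2 kcal/mol barrier in enthalpy above the reactant at its lowest located minimum at ωB97M-V/def2-TZVP//B3LYP-D3(BJ)/def2-SVP in the gas phase. The harmonic treatment then gives a 43.6 kcal/mol barrier in free energy (harmonic, 1 atm) above the reactant at its lowest located minimum at ωB97M-V/def2-TZVP//B3LYP-D3(BJ)/def2-SVP in the gas phase.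

The treatment of low modes after Grimme lets each vibration's entropy lie between that of a harmonic oscillator and that of a free rotor, the softer the vibration the closer to the rotor, while zero-point energy and enthalpy stay harmonic. That treatment yields a 43.4 kcal/mol barrier in free energy (low modes after Grimme, 1 atm) above the reactant at its lowest located minimum at ωB97M-V/def2-TZVP//B3LYP-D3(BJ)/def2-SVP in the gas phase.

The standard state is the remaining choice of this kind. The harmonic route gives a 43.6 kcal/mol barrier in free energy (harmonic, 1 M) above the reactant at its lowest located minimum at ωB97M-V/def2-TZVP//B3LYP-D3(BJ)/def2-SVP in the gas phase. The route after Grimme gives a 43.4 kcal/mol barrier in free energy (low modes after Grimme, 1 M) above the reactant at its lowest located minimum at ωB97M-V/def2-TZVP//B3LYP-D3(BJ)/def2-SVP in the gas phase.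

From where is the climb counted? The path has a minimum of its own at its reactant end, and that is a second starting point. Counted from there, the climb comes to a 43.4 kcal/mol barrier in electronic energy above the minimum at the reactant end of the path at ωB97M-V/def2-TZVP//B3LYP-D3(BJ)/def2-SVP in the gas phase.

Where does the step lead? It ends in the diene and carbon dioxide.

The step has a 5.5 kcal/mol reaction energy in electronic energy between the separate, relaxed molecules of the two sides at ωB97M-V/def2-TZVP//B3LYP-D3(BJ)/def2-SVP in the gas phase.

The blind forecast of 7.0 kcal/mol for the reaction energy in electronic energy between the separate, relaxed molecules of the two sides at ωB97M-V/def2-TZVP//B3LYP-D3(BJ)/def2-SVP in the gas phase came out 1.5 kcal/mol too high, which counts as a hit.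

The path has a -0.7 kcal/mol reaction energy in electronic energy between the minima at the two ends of the path at ωB97M-V/def2-TZVP//B3LYP-D3(BJ)/def2-SVP in the gas phase.

Its ends also show a -0.9 kcal/mol reaction energy in electronic energy between the minima at the two ends of the path at B3LYP-D3(BJ)/def2-SVP in the gas phase.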